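Which bonds have to be made and broken in `COC(OC)/[CH:5]=[CH:7]/[CH2:8][N+:3](C)(C)[O-:1]>>COC(OC)[C@@H:5]([CH:7]=[CH2:8])[O:1][N:3](C)C`? As drawn, from left to right, this step is a [2,3]-Meisenheimer rearrangement of an allylic amine oxide.

C5-O1 forms and C8-N3 breaks.

What is the reactant? It is an amine oxide. N3 carries the positive formal charge and is bonded to two methyl groups, to C8 and to O1, which carries the negative formal charge. C8 is a methylene carbon joined to C7. C7 and C5 share a double bond, each with one hydrogen, and C5 also bears a carbon with two methoxy groups.

What happens along the carbon chain? C5-C7 drops to a single bond and C7-C8 rises to a double bond.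

What is new in the product? Both formal charges are gone: N3 is a neutral nitrogen, bonded to O1 and two methyl groups. C5 now bears O1, a vinyl group ending in the methylene carbon C8, one hydrogen and the carbon with two methoxy groups, and it is a stereocentre as drawn.

Electronic energies in the gas phase, barriers from the reactant at its lowest located minimum; both levels on geometries from B3LYP-D3(BJ)/def2-SVP. This step's barrier reads 9.5 kcal/mol at B3LYP-D3(BJ)/def2-SVP and 11.1 kcal/mol at B3LYP-D3(BJ)/def2-TZVP, a move by +1.6 kcal/mol. Computed alike, 91 steps of its class show a median move of +2.3 kcal/mol; eight of ten are found in the span from +0.9 kcal/mol to +3.3 kcal/mol: this step lies inside that span. The barrier at B3LYP-D3(BJ)/def2-TZVP of a next step computed alike is estimated by its barrier at B3LYP-D3(BJ)/def2-SVP with the class's median added, give or take 1.4 kcal/mol: in the class itself that held for eight of ten or more of the steps. Before anything is added, this step's two barriers stand 1.6 kcal/mol apart; once the median is added the distance is 0.7 kcal/mol (the sum: 11.8 kcal/mol): within the allowance. The 91 steps counted include this step. With the geometries unchanged, a better level, ωB97M-V/def2-TZVP, gives this step a barrier of 18.8 kcal/mol.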